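`CO[C:7]([O:1][CH2:2][C:5](c1ccc(Cl)cc1)=[CH2:4])=[S:3]`

What changes in this molecule when it rearranges, and what margin do I keep on a further step of its class?

Start with what is drawn. A methoxy group sits on C7, the carbon that carries S3 and O1, and a para-chlorophenyl group sits on C5, the central carbon of the three-carbon unit C2, C5, C4: `CO[C:7]([O:1][CH2:2][C:5](c1ccc(Cl)cc1)=[CH2:4])=[S:3]>>CO[C:7](=[O:1])[S:3][CH2:4][C:5](c1ccc(Cl)cc1)=[CH2:2]`.

As drawn, from left to right, this step is a [3,3] rearrangement of an O-allylic thiono compound to the S-allylic thiolo compound, drawn as one step.

Take the left side. The molecule has a double bond from C7 to S3 and a single bond from C7 to O1. O1 carries the methylene carbon C2, which is joined by a single bond to C5, and C5 is joined by a double bond to the terminal methylene carbon C4. Counted along this chain, S3, C7, O1, C2, C5 and C4 make six atoms, with S3 and C4 at the two ends.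

Now compare the right side. S3-C4 is the new bond, joining those two ends, and O1-C2 is lost. C7-O1 rises to a double bond and S3-C7 drops to a single bond. C2-C5 rises to a double bond and C5-C4 drops to a single bond.

The product is an open chain again. O1 is now a carbonyl oxygen bound to C7 alone, and S3 is a sulfur between C7 and C4. C4 is the methylene carbon on sulfur, and C2 is the terminal methylene carbon.

One set of geometries, optimised at B3LYP-D3(BJ)/def2-SVP, serves both levels; all energies are electronic energies in the gas phase; reaction energies are differences between the reactant and the product, each at its lowest located minimum.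

This step's reaction energy reads -14.5 kcal/mol at B3LYP-D3(BJ)/def2-SVP and -16.3 kcal/mol at ωB97M-V/def2-TZVP; the shift is -1.8 kcal/mol.

Among the 344 steps counted for this class, the shift has a median of -1.3 kcal/mol, eight of ten from -1.9 kcal/mol to -0.8 kcal/mol; this step is among those counted and lies inside that span.

With a further step of this class in hand, the reaction energy at ωB97M-V/def2-TZVP is estimated as the one at B3LYP-D3(BJ)/def2-SVP less 1.3 kcal/mol; 0.6 kcal/mol is the margin, as far as that span reaches from the median; such a margin covers the move from one level to the other and says nothing of the error left at the second.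

This step by the rule: -14.5 kcal/mol less 1.3 kcal/mol comes to -15.8 kcal/mol; the value computed at ωB97M-V/def2-TZVP is -16.3 kcal/mol, a gap of 0.5 kcal/mol, inside the margin.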